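A: Start with the drawing, `CCC/[CH:1]=[CH:2]/[CH2:5][O:9][CH:6]=[CH2:4]`. O9 joins a vinyl group, C6 and C4, to an allyl group, C5, C2 and C1. C1 carries a propyl chain. C4 is an unsubstituted methylene end.

B: And the product?

A: `CCC[C@@H:1]([CH2:4][CH:6]=[O:9])[CH:2]=[CH2:5]`. C4-C1 forms and O9-C5 breaks. C6-O9 rises to a double bond, so O9 ends up in an aldehyde. C5-C2 rises to a double bond as well. C4-C6 drops to a single bond, and C2-C1 drops to a single bond. C1 becomes a stereocentre that keeps its propyl chain.

B: What shape does the saddle point have?

A: The reacting atoms form a ring of six atoms, a chair.

B: Before any number, what would one expect from the structures alone?

A: The forecaster reasoned that a pericyclic shift of this kind would run in one stage, with no intermediate. It thought that cleaving the carbon-oxygen bond should be easier than joining two trigonal carbons. The forecaster argued, mistakenly, that the lone pairs on oxygen would steady partial positive character on the allyl part; they conjugate with the vinyl group instead. From that it expected O9-C5 to change before C4-C1.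

B: And the position of the saddle point?

A: The forecaster assumed a strongly exothermic reaction, and it expected an early transition state for that reason. For the barrier, the forecaster judged that no group on the vinyl ether would help, and it guessed a value typical of an unactivated allyl vinyl ether.

B: Then walk the path. Conventions, please.

A: On the energies, what follows is electronic energy at B3LYP-D3(BJ)/def2-SVP in the gas phase wherever nothing else is named, with each barrier counted from the minimum at the reactant end of the path. For the bonds, bond orders are Wiberg bond orders in the IAO basis.

B: Where do C4 and C1 stand at the start of the stretch, and is O9 still attached to C5?

A: In the calculation, at 2% of the stretch of the path in which the bonds change the electronic energy at B3LYP-D3(BJ)/def2-SVP in the gas phase is 12.6 kcal/mol above the minimum at the reactant end of the path, with C4-C1 at 2.70 Å (bond order 0.04), O9-C5 at 1.47 Å (0.88).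

B: Where does the top of the path lie?

A: The transition state lies at 42% of the stretch of the path in which the bonds change. Regarding that location, the blind forecast that the transition state would be early does not hold: judged by how far the bond changes have come, the transition state is central.

B: How high is it there?

A: The optimised saddle point stands for a 26.3 kcal/mol barrier in electronic energy above the minimum at the reactant end of the path at B3LYP-D3(BJ)/def2-SVP in the gas phase. A single point on the same geometry yields a 31.5 kcal/mol barrier in electronic energy above the minimum at the reactant end of the path at ωB97M-V/def2-TZVP//B3LYP-D3(BJ)/def2-SVP in the gas phase.

B: And the estimate of the height?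

A: The blind forecast of 29.0 kcal/mol for the barrier in electronic energy above the minimum at the reactant end of the path at B3LYP-D3(BJ)/def2-SVP in the gas phase lies 2.7 kcal/mol over the calculated value.

B: Which of the two sigma bonds has come further at the top?

A: By the computed bond orders, at the transition state, C4-C1 is less advanced than O9-C5. Over the whole path, O9-C5 reaches half of its change at 39% of the stretch of the path in which the bonds change, and C4-C1 reaches half of its change at 56% of that stretch.

B: Does that fix a sequence?

A: As to the sequence, the blind forecast that O9-C5 would change before C4-C1 along the path has the numbers leaning in its favour: they put O9-C5 ahead, though not by enough on every measure for a firm call.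

B: Is there any pause between the changes?

A: The forecast that the path would run in one stage holds: along the path the bonds change in one stage.

B: Finish at the product end. What to look at there is the new carbon-carbon contact and the gap between O9 and C5.

A: Close to the aldehyde, at 97% of the stretch of the path in which the bonds change the electronic energy at B3LYP-D3(BJ)/def2-SVP in the gas phase is 1.9 kcal/mol below the minimum at the reactant end of the path, with C4-C1 at 1.67 Å (bond order 0.90), O9-C5 at 2.44 Å (0.04).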